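Start with the drawing of the methylsulfonyl member: `COC(=O)[C:4](S(C)(=O)=O)=[N+:1]=[N-:7].N#C[C:9](C#N)=[CH2:8]>>COC(=O)[C@@:4]1(S(C)(=O)=O)[N:1]=[N:7][CH2:8][C:9]1(C#N)C#N`. C4 carries the ester group and the methylsulfonyl group. It is double-bonded to N1, and N7 is the terminal nitrogen. The partner is `[CH2:8]=[C:9](C#N)C#N`, where C9 holds two cyano groups and C8 is the methylene end. The ethyl member swaps in `CC[C:4](=[N+:1]=[N-:7])C(=O)OC` and keeps the same alkene. The ester stays on C4 in both, and the one change is the other group on C4, an atom that gains a bond. C4-C9 forms and N7-C8 forms, so a ring of five atoms closes. C4-N1 drops to a single bond, and C9-C8 drops to a single bond.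

From these structures the forecaster reasoned that the filled orbital of the diazo unit would control the step. The forecaster thought the alkene already so electron-poor that everything would depend on how nucleophilic the diazo compound is. It expected ethyl to raise that orbital. The forecaster argued that methylsulfonyl, alongside the ester, would pull it down and stabilise the diazo compound in its ground state. It also expected the sulfonyl group to add repulsion against the cyano groups on C9. The forecaster concluded that the ethyl member would have the lower barrier, and it put a figure on the gap.

Barriers are counted from the separated molecules; unless something else is named they are given in electronic energy, in the gas phase, at ωB97M-V/def2-TZVP//B3LYP-D3(BJ)/def2-SVP. On direction, the blind forecast that the ethyl member would have the lower barrier holds: the barrier in electronic energy above the separated molecules at ωB97M-V/def2-TZVP//B3LYP-D3(BJ)/def2-SVP in the gas phase for the methylsulfonyl member, 19.7 kcal/mol, is higher than that for the ethyl member, 9.8 kcal/mol. Put as one number, the barrier in electronic energy above the separated molecules at ωB97M-V/def2-TZVP//B3LYP-D3(BJ)/def2-SVP in the gas phase of the ethyl member lies 9.9 kcal/mol below that of the methylsulfonyl member. The blind forecast of 6.0 kcal/mol for the gap by which the ethyl member would lie below the other, both barriers taken in electronic energy above the separated molecules at ωB97M-V/def2-TZVP//B3LYP-D3(BJ)/def2-SVP in the gas phase, came out 3.9 kcal/mol too small.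

Now the two transition states. Bond orders are Wiberg bond orders in the IAO basis, at B3LYP-D3(BJ)/def2-SVP. The varied group sits on C4. To begin with, the bond to ask about is C4-C9, then N7-C8 at the terminal nitrogen. The methylsulfonyl member shows C4-C9 at 2.46 Å and N7-C8 at 1.80 Å at the transition state of the methylsulfonyl member, and the ethyl member shows C4-C9 at 2.49 Å and N7-C8 at 1.85 Å at the transition state of the ethyl member. N7-C8 at the transition state of the methylsulfonyl member, 1.80 Å, is shorter than that bond at the transition state of the ethyl member, 1.85 Å. Within the methylsulfonyl member, at the transition state of the methylsulfonyl member, N7-C8 is further along than C4-C9. Likewise for the other one, at the transition state of the ethyl member, N7-C8 is further along than C4-C9. The two members are about the same in the C4-C9 distance, the share of its change in bond order that C4-C9 has made and the share of its change in bond order that N7-C8 has made, all at the transition state.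

Where the step ends: the reaction energy in electronic energy between the separate, relaxed molecules of the two sides at ωB97M-V/def2-TZVP//B3LYP-D3(BJ)/def2-SVP in the gas phase for the methylsulfonyl member, -20.3 kcal/mol, is higher than that for the ethyl member, -27.1 kcal/mol. One more look at the two barriers, from the method that built the geometries: the barrier in electronic energy above the separated molecules at B3LYP-D3(BJ)/def2-SVP in the gas phase for the ethyl member, 5.5 kcal/mol, is lower than that for the methylsulfonyl member, 11.3 kcal/mol.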